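How far does the barrier of this step differ from one level of theory to the next?

In `CO[C:2]1=[C:5](OC(C)=O)[CH2:3][O:8][C:1](=O)[CH2:9]1>>CO[C:2]([C:5](OC(C)=O)=[CH2:3])=[CH2:9].O=[C:1]=[O:8]` two bonds have to go: C9-C1 breaks and C3-O8 breaks. The ring as drawn has six members: C1, O8, C3, C5, C2 and C9. C1 carries the carbonyl oxygen, so C1 and O8 leave as carbon dioxide. What remains is an open chain of C9, C2, C5 and C3, with the methoxy group on C2 and the acetoxy group on C5. In that chain C9-C2 rises to a double bond and C5-C3 rises to a double bond, while C2-C5 drops to a single bond. In the departing molecule O8-C1 rises to a double bond.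

As drawn, from left to right, this step is a retro-hetero-Diels-Alder loss of carbon dioxide from a 3,6-dihydro-2-pyranone to a diene.

The saddle point and the minima on both sides were optimised at B3LYP-D3(BJ)/def2-SVP, and every other level is a single point on those geometries. Three questions are open. What does the geometry's own level give? What does the number come to with the dispersion term left out? And what do another basis set and other functionals give?

Barriers are counted from the reactant at its lowest located minimum; unless something else is named they are given in electronic energy, in the gas phase, at B3LYP-D3(BJ)/def2-SVP.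

For this ring the calculation finds a barrier of 32.1 kcal/mol in electronic energy above the reactant at its lowest located minimum at B3LYP-D3(BJ)/def2-SVP in the gas phase. The step as a whole carries a reaction energy in electronic energy between the separate, relaxed molecules of the two sides at B3LYP-D3(BJ)/def2-SVP in the gas phase that comes to -0.8 kcal/mol.

Begin on the same basis set, where the step has a barrier of 33.7 kcal/mol in electronic energy above the reactant at its lowest located minimum at B3LYP/def2-SVP//B3LYP-D3(BJ)/def2-SVP in the gas phase. With it comes a reaction energy in electronic energy between the separate, relaxed molecules of the two sides at B3LYP/def2-SVP//B3LYP-D3(BJ)/def2-SVP in the gas phase that comes to -5.7 kcal/mol. As a shift, in electronic energy in the gas phase, the change from B3LYP-D3(BJ)/def2-SVP to B3LYP/def2-SVP//B3LYP-D3(BJ)/def2-SVP raises the barrier, counted from the reactant at its lowest located minimum, by 1.6 kcal/mol.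

Now the basis set changes, and the calculation yields a barrier of 29.4 kcal/mol in electronic energy above the reactant at its lowest located minimum at B3LYP-D3(BJ)/def2-TZVP//B3LYP-D3(BJ)/def2-SVP in the gas phase. Beside it stands a reaction energy in electronic energy between the separate, relaxed molecules of the two sides at B3LYP-D3(BJ)/def2-TZVP//B3LYP-D3(BJ)/def2-SVP in the gas phase that comes to -6.4 kcal/mol. As a shift, in electronic energy in the gas phase, the change from B3LYP-D3(BJ)/def2-SVP to B3LYP-D3(BJ)/def2-TZVP//B3LYP-D3(BJ)/def2-SVP lowers the barrier, counted from the reactant at its lowest located minimum, by 2.7 kcal/mol.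

On that basis set, with another functional, the step has a barrier of 34.7 kcal/mol in electronic energy above the reactant at its lowest located minimum at PBE0-D3(BJ)/def2-TZVP//B3LYP-D3(BJ)/def2-SVP in the gas phase. With it comes a reaction energy in electronic energy between the separate, relaxed molecules of the two sides at PBE0-D3(BJ)/def2-TZVP//B3LYP-D3(BJ)/def2-SVP in the gas phase that comes to 1.8 kcal/mol. Put as a shift, in electronic energy in the gas phase, the change from B3LYP-D3(BJ)/def2-SVP to PBE0-D3(BJ)/def2-TZVP//B3LYP-D3(BJ)/def2-SVP raises the barrier, counted from the reactant at its lowest located minimum, by 2.6 kcal/mol.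

Last of all, the step has a barrier of 36.6 kcal/mol in electronic energy above the reactant at its lowest located minimum at ωB97M-V/def2-TZVP//B3LYP-D3(BJ)/def2-SVP in the gas phase. Beside it stands a reaction energy in electronic energy between the separate, relaxed molecules of the two sides at ωB97M-V/def2-TZVP//B3LYP-D3(BJ)/def2-SVP in the gas phase that comes to -0.9 kcal/mol. As a shift, in electronic energy in the gas phase, the change from B3LYP-D3(BJ)/def2-SVP to ωB97M-V/def2-TZVP//B3LYP-D3(BJ)/def2-SVP raises the barrier, counted from the reactant at its lowest located minimum, by 4.6 kcal/mol.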